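Let me start with what is drawn. I have two molecules, `CC(C)[C:7](C)=[C:4]=O` and `FC(F)[CH:2]=[O:8]`. The first is a ketene. Its terminal carbon, C7, carries a methyl group and an isopropyl group. C7 is double-bonded to C4, and C4 carries the ketene oxygen. The second is an aldehyde. Its carbonyl carbon, C2, carries one hydrogen and a difluoromethyl group, and its oxygen is O8. Neither molecule has a ring.

Now the bonds. I join C7 to C2. I join C4 to O8. Those are the two new bonds. C7-C4 drops to a single bond. C2-O8 drops to a single bond. I trace the loop: C7, C4, O8, C2, and back to C7. The product is a lactone whose ring has four atoms. C7 and C2 are now stereocentres.

Where is the fork, then? The bonds are the same on both paths. The fork lies in the name of the product. One path goes to the cis lactone, `CC(C)[C@:7]1(C)[C:4](=O)[O:8][C@@H:2]1C(F)F`. The other goes to the trans lactone, `CC(C)[C@:7]1(C)[C:4](=O)[O:8][C@H:2]1C(F)F`. I compare the two strings. The mark at C2 differs, and C7 is drawn alike in both.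

The forecaster reasoned that the cis lactone would put the difluoromethyl group on the same side of the ring as the isopropyl group. It reasoned that the trans lactone would put that group on the same side as the methyl group. The forecaster thought that the group on C2 would have to lie over one of the two groups on C7 while the new carbon-carbon bond formed. It judged that the branched isopropyl group would be worse to lie over than a single methyl group. The forecaster expected that the trans lactone path would have the lower barrier.

What follows is electronic energy at ωB97M-V/def2-TZVP on geometries from B3LYP-D3(BJ)/def2-SVP in the gas phase wherever nothing else is named, with each barrier counted from the separated molecules. The blind forecast that the trans lactone path would have the lower barrier does not hold: the barrier in electronic energy above the separated molecules at ωB97M-V/def2-TZVP//B3LYP-D3(BJ)/def2-SVP in the gas phase on the cis lactone path, 22.4 kcal/mol, and that on the trans lactone path, 21.6 kcal/mol, are about the same.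

I still want the structures at the top of those two barriers. By bond order is meant the Wiberg bond order in the IAO basis, at B3LYP-D3(BJ)/def2-SVP. I take the cis lactone path. Its saddle point shows lengths of 2.02 Å for C7-C2 and 2.14 Å for C4-O8 at the transition state of the cis lactone path. Which of the two has come on further? At the transition state of the cis lactone path, C7-C2 is further along than C4-O8. How far have they come as a pair? On average the two forming bonds stand at 34% of their change in bond order at the transition state of the cis lactone path. Next I note the balance within the pair. This saddle point comes with a synchronicity of 0.65 at the transition state of the cis lactone path.

Now the trans lactone path, and I ask the questions again. Its saddle point shows lengths of 2.08 Å for C7-C2 and 2.08 Å for C4-O8 at the transition state of the trans lactone path. On average the two forming bonds stand at 32% of their change in bond order. It comes with a synchronicity of 0.74 at the transition state of the trans lactone path.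

I set the two paths side by side on energy. The barrier in electronic energy above the separated molecules at ωB97M-V/def2-TZVP//B3LYP-D3(BJ)/def2-SVP in the gas phase of the trans lactone path and that of the cis lactone path lie 0.8 kcal/mol apart, which counts as about the same. The trans lactone path and the cis lactone path lie too close to name a winner.

What differs between the two saddle points? I go one question at a time. I begin with the new carbon-carbon bond. C7-C2 at the transition state of the trans lactone path, 2.08 Å, is longer than that bond at the transition state of the cis lactone path, 2.02 Å. Then the new carbon-oxygen bond. C4-O8 at the transition state of the trans lactone path, 2.08 Å, is shorter than that bond at the transition state of the cis lactone path, 2.14 Å. How far has the pair come on each path? The mean share of their change in bond order that the two forming bonds have made at the transition state of the cis lactone path, 34%, and that at the transition state of the trans lactone path, 32%, are about the same. And how even is the pair? The synchronicity at the transition state of the trans lactone path, 0.74, is larger than that at the transition state of the cis lactone path, 0.65. Where on the way do these saddle points stand? The transition state is early in both paths.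

That leaves the far end of each path. I hold the two lactones against the separated molecules. The reaction energy in electronic energy between the separate, relaxed molecules of the two sides at ωB97M-V/def2-TZVP//B3LYP-D3(BJ)/def2-SVP in the gas phase on the trans lactone path, -40.9 kcal/mol, is lower than that on the cis lactone path, -38.4 kcal/mol. Last, I go back to the barriers, this time from the method that built the geometries. The barrier in electronic energy above the separated molecules at B3LYP-D3(BJ)/def2-SVP in the gas phase on the cis lactone path, 19.7 kcal/mol, is higher than that on the trans lactone path, 18.4 kcal/mol.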